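Notes to self on the nitrone and alkyne pair. Start with what is drawn. `C/[N+:4]([O-:2])=[CH:3]/c1ccc(F)cc1` carries a methyl group on N4, O2 on the same nitrogen, and a fluorophenyl ring on C3, which also holds one hydrogen. N4 has the formal positive charge and O2 the formal negative one, and C3-N4 is drawn as a double bond. `FC(F)C[C:1]#[CH:6]` ends in the triple bond C1-C6. C6 has a single hydrogen, while C1 has the difluoroethyl group, with a methylene next to C1 and the two fluorines on the carbon beyond it.

C3 and O2 each need an alkyne carbon, and there are two ways to pair them. The substituted carbon at carbon path is `C/[N+:4]([O-:2])=[CH:3]/c1ccc(F)cc1.FC(F)C[C:1]#[CH:6]>>C[N:4]1[O:2][CH:6]=[C:1](CC(F)F)[C@@H:3]1c1ccc(F)cc1`, where C3-C1 and O2-C6 form. The substituted carbon at oxygen path is `C/[N+:4]([O-:2])=[CH:3]/c1ccc(F)cc1.FC(F)C[C:1]#[CH:6]>>C[N:4]1[O:2][C:1](CC(F)F)=[CH:6][C@@H:3]1c1ccc(F)cc1`, where C3-C6 and O2-C1 form. Both give a five-membered ring with N4 and O2 side by side. On both paths C3-N4 drops to a single bond and C1-C6 drops to a double bond. The fork comes down to which alkyne carbon goes onto C3.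

The forecaster reasoned that the alkyne's empty orbital would have its larger coefficient on C6. It mistakenly reasoned that the filled orbital of the other partner would have its larger coefficient on C3, though in a nitrone the larger one is on the oxygen. On that premise, the forecaster expected that pairing C3 with C6 and O2 with C1 would be the best orbital match. It also argued that a new C3-C1 bond would join two substituted centres. The forecaster expected that the substituted carbon at oxygen path would have the lower barrier. The forecaster reasoned that an alkyl group on C1 would bias the orbitals only mildly and that this would keep the gap between the two barriers in check.

Here the level is ωB97M-V/def2-TZVP//B3LYP-D3(BJ)/def2-SVP in the gas phase, energies are told in electronic energy and a barrier is measured from the separated molecules, save where something else is named. The blind forecast that the substituted carbon at oxygen path would have the lower barrier holds: the barrier in electronic energy above the separated molecules at ωB97M-V/def2-TZVP//B3LYP-D3(BJ)/def2-SVP in the gas phase on the substituted carbon at carbon path, 14.7 kcal/mol, is higher than that on the substituted carbon at oxygen path, 13.4 kcal/mol. Next, the size of the gap: the blind forecast of 2.0 kcal/mol for the gap by which the substituted carbon at oxygen path would lie below the other, both barriers taken in electronic energy above the separated molecules at ωB97M-V/def2-TZVP//B3LYP-D3(BJ)/def2-SVP in the gas phase, came out 0.7 kcal/mol too large, which counts as a hit.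

Now the transition states behind those barriers. The charges are IAO charges and the bond orders are of Wiberg's kind, in the IAO basis, at B3LYP-D3(BJ)/def2-SVP. At both of them the reacting atoms form a ring of five atoms. The saddle point of the first pairing shows C3-C1 at 2.25 Å and O2-C6 at 2.00 Å at the transition state of the substituted carbon at carbon path. As for how the two new bonds share the work on that path, O2-C6 and C3-C1 are about equally far along at the transition state of the substituted carbon at carbon path. The other pairing has C3-C6 at 2.15 Å and O2-C1 at 2.12 Å at the transition state of the substituted carbon at oxygen path. The transition state is early in both paths.

Set the two paths side by side, and the barrier in electronic energy above the separated molecules at ωB97M-V/def2-TZVP//B3LYP-D3(BJ)/def2-SVP in the gas phase of the substituted carbon at oxygen path lies 1.3 kcal/mol below that of the substituted carbon at carbon path. The substituted carbon at oxygen path is favoured over the substituted carbon at carbon path, of the paths computed.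

Now the ring products. The reaction energy in electronic energy between the separate, relaxed molecules of the two sides at ωB97M-V/def2-TZVP//B3LYP-D3(BJ)/def2-SVP in the gas phase on the substituted carbon at carbon path, -47.3 kcal/mol, is higher than that on the substituted carbon at oxygen path, -48.6 kcal/mol. Going back to the level used for the geometries, the barrier in electronic energy above the separated molecules at B3LYP-D3(BJ)/def2-SVP in the gas phase on the substituted carbon at carbon path, 9.3 kcal/mol, and that on the substituted carbon at oxygen path, 8.6 kcal/mol, are about the same.

That leaves the charges on the reacting atoms, starting at the nitrone carbon. The charge on C3 at the transition state of the substituted carbon at carbon path, -0.03 e, and that at the transition state of the substituted carbon at oxygen path, -0.02 e, are about the same. The alkyne end of the substituted carbon at carbon path has C1 with a charge of -0.11 e at the transition state of the substituted carbon at carbon path next to C6 with a charge of -0.14 e. On the substituted carbon at oxygen path the same two atoms come to C1 with a charge of 0.02 e at the transition state of the substituted carbon at oxygen path next to C6 with a charge of -0.26 e. The oxygen end is the last atom to look at: the charge on O2 at the transition state of the substituted carbon at carbon path, -0.41 e, is more positive than that at the transition state of the substituted carbon at oxygen path, -0.45 e.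

Does the charge on O2 at the transition state go along with the barrier?

In this pair the lower barrier in electronic energy above the separated molecules at ωB97M-V/def2-TZVP//B3LYP-D3(BJ)/def2-SVP in the gas phase goes with the more negative charge on O2 at the transition state.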